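The first reaction is drawn as `N[C:4](=O)[OH:14].CC1(C)O[CH2:1]1>>CC1(C)O[CH:1]1[C:4](N)=O.[OH2:14]`, and the second reaction as `CO[CH2:8][C@@H:12](C)[CH2:2][OH:13]>>CO/[CH:8]=[CH:12]\C.[O:13]=[CH2:2].[H][H]`. Which carries the higher barrier, the carbamic acid coupling to an epoxide carbon or the methoxy alcohol breaking up into three small molecules, and does the answer stay the same from the electronic energy through to the free energy?

I read these the way I read any scheme: what is on each side of the arrow, and what moved. Take the first reaction one molecule at a time. One molecule, `N[C:4](=O)[OH:14]`, is carbamic acid: a carbonyl carbon, C4, that bears an amino group and a hydroxyl group, with O14 as the hydroxyl oxygen. The other molecule, `CC1(C)O[CH2:1]1`, is an epoxide, a three-membered ring of two carbons and one oxygen. One ring carbon carries two methyl groups. The other ring carbon is C1, which carries two hydrogens, and one of these is H1. The ring is the same on both sides of the arrow: none of its bonds breaks.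

Four bonds change. C1-H1 breaks and C4-O14 breaks. C1-C4 forms and H1-O14 forms. So C1 trades a hydrogen for a carbon, and O14 trades a carbon for a hydrogen. At the transition state the reacting atoms C1, H1, O14 and C4 form a ring of four atoms. At the end of the reaction the epoxide ring is still there, and C1 bears a primary amide: C4 keeps its amino group and its carbonyl oxygen and now hangs on the ring, in `CC1(C)O[CH:1]1[C:4](N)=O`. O14 leaves with its own hydrogen and with H1, and that is water, `[OH2:14]`. C1 started with two hydrogens and ends with one, and it now bears four different groups. An acid and an epoxide with a bare ring carbon have become an amide on the ring plus water.

The second reaction starts from a single molecule, `CO[CH2:8][C@@H:12](C)[CH2:2][OH:13]`, which has no ring. Its backbone is a chain of three carbons, C8, C12 and C2. C8 bears a methoxy group and two hydrogens, one of them H8. C12 bears a methyl group and a hydrogen, and it is drawn as a stereocentre. C2 bears two hydrogens and the hydroxyl oxygen O13, whose hydrogen is H13.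

Here three bonds break: C8-H8, O13-H13 and the chain bond C12-C2. One bond forms, H8-H13. Two further bonds change their order, and the drawing shows both: C8-C12 rises to a double bond, and C2-O13 rises to a double bond. At the transition state the reacting atoms H8, C8, C12, C2, O13 and H13 form a ring of six atoms. Three molecules stand at the end of the arrow. `CO/[CH:8]=[CH:12]\C` is a methyl enol ether, with the methoxy group on C8 and the methyl group on C12, one at each end of the new double bond. `[O:13]=[CH2:2]` is formaldehyde, made of C2 and O13. `[H][H]` is a molecule of hydrogen, made of H8 and H13. C12 ends as a carbon of the double bond, and its stereo mark is gone.

Now the two drawings next to each other. Each starts with five carbons in all, and every species on both sides is neutral as drawn. In each, a carbon gives up a hydrogen. The hydrogens go different ways, though. In the first reaction a hydrogen moves from a carbon to an oxygen. In the second reaction one hydrogen from a carbon and one from an oxygen end up bonded to each other. The first reaction builds a carbon-carbon bond, and the second reaction cuts one. The first reaction carries nitrogen and a ring from start to end, and the second reaction has neither. Two molecules come out of the first reaction, three out of the second reaction. The list of differences runs on well past any one line of it. Counting molecules and hydrogens on the two drawings, two molecules go into the first reaction, one into the second reaction; in both a hydrogen is among the atoms whose bonds form or break.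

All barriers here stand at ωB97M-V/def2-TZVP on geometries from B3LYP-D3(BJ)/def2-SVP in the gas phase; the first reaction's barriers are counted from the separated molecules, the second's from the minimum at the reactant end of the path. Temperature 298.15 K; zero-point and thermal terms from a frequency calculation at B3LYP-D3(BJ)/def2-SVP.

The barrier of the first reaction, kind by kind, in kcal/mol: 83.8 (electronic energy), 81.0 (with zero-point energy), 80.6 (enthalpy), 93.4 (free energy, harmonic, 1 atm), 91.8 (free energy, low modes after Grimme, 1 M).

The second reaction's barrier in kcal/mol: electronic energy 87.6; with zero-point energy 80.3; enthalpy 80.5; free energy (harmonic, 1 atm) 80.2; free energy (low modes after Grimme, 1 M) 80.1.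

At 298.15 K a move of the standard state from 1 atm to 1 M takes 1.9 kcal/mol (RT ln 24.46) off a free-energy barrier where two molecules become one saddle point, as in the first reaction; where one species goes in, as in the second reaction, it changes nothing. What is left of the last step once the standard state is set aside, +0.3 in the first reaction and -0.1 kcal/mol in the second, is the low modes' treatment after Grimme.

In the calculation, with the carbamic acid and epoxide on one side and the methoxy alcohol on the other, in electronic energy the second reaction's barrier is the higher by 3.8 kcal/mol; in free energy (low modes after Grimme, 1 M) the first reaction's is, by 11.7 kcal/mol: the order has turned round. One drawing builds an amide on a three-membered ring, and the other takes an alcohol apart into three molecules. Zero-point energy gives +4.5, the step to enthalpy -0.6, the step to free energy +13.1 and the last step -1.5 kcal/mol to the first reaction's barrier less the second's: in sum +15.5 kcal/mol, from -3.8 kcal/mol in electronic energy to +11.7 kcal/mol in free energy (low modes after Grimme, 1 M); a plus raises the first reaction's barrier against the second's. Of the four steps the step to free energy moves the gap most; the parts of the step to free energy and of the last step have opposite signs.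

Looking at the coupling of the acid to the epoxide and the break-up of the alcohol, from enthalpy to free energy (harmonic, 1 atm) the first reaction's barrier shifts by +12.8 and the second reaction's by -0.3 kcal/mol; 13.1 kcal/mol lies between the two steps, and the higher one is the first reaction's. Two molecules, the carbamic acid and the epoxide, are one structure at the saddle point; next comes the first reaction's step from enthalpy to free energy (harmonic, 1 atm), +12.8 kcal/mol, by its parts: +10.9 from translation, +5.8 from rotation, -3.9 kcal/mol from vibrations. One molecule, the methoxy alcohol, is still one structure at its saddle point, and of the second reaction's step of -0.3 kcal/mol from enthalpy to free energy (harmonic, 1 atm), translation gives 0.0, rotation -0.1, the vibrations -0.2 kcal/mol. Across the pair that becomes one structure and the alcohol that remains one, of the two steps from enthalpy to free energy, the motion of whole molecules (translation and rotation) gives +16.7 in the first reaction and -0.1 kcal/mol in the second reaction: in the first reaction the vibrations give back a part of what the lost motion costs. For our own pair, the acid with the epoxide beside the lone alcohol, the step from enthalpy to free energy is the higher for the reaction from two molecules, as in 100 of 100 pairs of this kind. Two molecules that move and turn freely become one structure at the saddle point; motions of whole molecules become vibrations, entropy is lost, and at 298.15 K that loss raises the free-energy barrier. Going through the acid with the epoxide and then the lone alcohol one at a time, the largest single step in size is the step from enthalpy to free energy (harmonic, 1 atm) in the first reaction, +12.8 kcal/mol, and the step from electronic energy to electronic energy with zero-point energy in the second, -7.3 kcal/mol.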